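`C/[CH:8]=[C:1](C(F)(F)F)/[CH:4]=[CH:2]\[CH3:3]`

We start at the board with what the drawing gives us. C1 carries the trifluoromethyl group and is bonded to C8, which holds a methyl group. C1 is also bonded to C4, and the chain runs on through C2 to C3, a methyl carbon that holds H3. We write the step as `C/[CH:8]=[C:1](C(F)(F)F)/[CH:4]=[CH:2]\[CH3:3]>>C[CH2:8]/[C:1](C(F)(F)F)=[CH:4]\[CH:2]=[CH2:3]`.

As drawn, from left to right, this step is a [1,5]-sigmatropic hydrogen shift.

Reading the two sides, H3 moves from C3 to C8: H3-C3 breaks and H3-C8 forms. C3-C2 rises to a double bond, and so does C4-C1. C2-C4 drops to a single bond, and so does C1-C8.

How high is the saddle point above the reactant, and does one number do for it? What happens to that number when we change the kind of energy, the level or the medium? And where does the step end?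

What follows is electronic energy at ωB97M-V/def2-TZVP on geometries from B3LYP-D3(BJ)/def2-SVP in the gas phase, with each barrier counted from the reactant at its lowest located minimum, wherever nothing else is named. On that footing, the shift has a barrier of 37.6 kcal/mol above the reactant at its lowest located minimum, in electronic energy at ωB97M-V/def2-TZVP//B3LYP-D3(BJ)/def2-SVP in the gas phase.

Now we walk through the kinds of energy, one at a time. With the zero-point term included, we write a barrier of 35.2 kcal/mol above the reactant at its lowest located minimum, in electronic energy with zero-point energy at ωB97M-V/def2-TZVP//B3LYP-D3(BJ)/def2-SVP in the gas phase. For enthalpy, the board carries a barrier of 34.4 kcal/mol above the reactant at its lowest located minimum, in enthalpy at ωB97M-V/def2-TZVP//B3LYP-D3(BJ)/def2-SVP in the gas phase. For free energy, we note a barrier of 36.7 kcal/mol above the reactant at its lowest located minimum, in free energy (harmonic, 1 atm) at ωB97M-V/def2-TZVP//B3LYP-D3(BJ)/def2-SVP in the gas phase. With the low modes treated after Grimme, we note a barrier of 36.2 kcal/mol above the reactant at its lowest located minimum, in free energy (low modes after Grimme, 1 atm) at ωB97M-V/def2-TZVP//B3LYP-D3(BJ)/def2-SVP in the gas phase.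

The standard state comes up next. For a dissolved species, the standard state of a free energy is the reference concentration at which that species is taken to stand. On the molar scale, the harmonic treatment has a barrier of 36.7 kcal/mol above the reactant at its lowest located minimum, in free energy (harmonic, 1 M) at ωB97M-V/def2-TZVP//B3LYP-D3(BJ)/def2-SVP in the gas phase. The Grimme treatment on that scale has a barrier of 36.2 kcal/mol above the reactant at its lowest located minimum, in free energy (low modes after Grimme, 1 M) at ωB97M-V/def2-TZVP//B3LYP-D3(BJ)/def2-SVP in the gas phase.

We can make the same comparison on the level of the geometries. There, at B3LYP-D3(BJ)/def2-SVP in the gas phase, electronic energy with zero-point energy in place of electronic energy lowers the barrier, counted from the reactant at its lowest located minimum, by 2.4 kcal/mol. Likewise, at B3LYP-D3(BJ)/def2-SVP in the gas phase, enthalpy in place of electronic energy lowers the barrier, counted from the reactant at its lowest located minimum, by 3.2 kcal/mol.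

Now we hold the geometries still and change the method. With the saddle point and the minima on both sides kept as optimised at B3LYP-D3(BJ)/def2-SVP, the barrier in electronic energy above the reactant at its lowest located minimum in the gas phase comes to 33.0 kcal/mol at B3LYP-D3(BJ)/def2-SVP, 37.1 kcal/mol at M06-2X/6-31G(d), 36.9 kcal/mol at ωB97X-D/6-311+G(d,p) and 37.6 kcal/mol at ωB97M-V/def2-TZVP. Against the geometry's own level, going from B3LYP-D3(BJ)/def2-SVP to M06-2X/6-31G(d)//B3LYP-D3(BJ)/def2-SVP, in electronic energy in the gas phase, raises the barrier, counted from the reactant at its lowest located minimum, by 4.1 kcal/mol. Likewise, going from B3LYP-D3(BJ)/def2-SVP to ωB97X-D/6-311+G(d,p)//B3LYP-D3(BJ)/def2-SVP, in electronic energy in the gas phase, raises the barrier, counted from the reactant at its lowest located minimum, by 3.9 kcal/mol.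

The surrounding medium is the last thing we vary. For the first solvent, the barrier, counted from the reactant at its lowest located minimum, moves by 0.0 kcal/mol on the way from the gas phase into a conductor-like polarizable continuum model of acetonitrile, at B3LYP-D3(BJ)/def2-SVP, in electronic energy: the two values count as about the same. With the second model, the barrier, counted from the reactant at its lowest located minimum, moves by 0.0 kcal/mol on the way from the gas phase into the SMD (solvation model based on density) continuum model of acetonitrile, at B3LYP-D3(BJ)/def2-SVP, in electronic energy: the two values count as about the same. For the other solvent, the barrier, counted from the reactant at its lowest located minimum, moves by 0.0 kcal/mol on the way from the gas phase into a conductor-like polarizable continuum model of toluene, at B3LYP-D3(BJ)/def2-SVP, in electronic energy: the two values count as about the same. With the second model again, the barrier, counted from the reactant at its lowest located minimum, moves by 0.1 kcal/mol on the way from the gas phase into the SMD (solvation model based on density) continuum model of toluene, at B3LYP-D3(BJ)/def2-SVP, in electronic energy: the two values count as about the same.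

Where does the step lead?

The step has a reaction energy of 1.2 kcal/mol between the minima at the two ends of the path, in electronic energy at ωB97M-V/def2-TZVP//B3LYP-D3(BJ)/def2-SVP in the gas phase. The geometry's own level has a reaction energy of 1.4 kcal/mol between the minima at the two ends of the path, in electronic energy at B3LYP-D3(BJ)/def2-SVP in the gas phase.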